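Bonds to make in `C[CH:6]=[C:4]=O.CC(C)[C:2](C)=[C:8]=O>>CC(C)[C@:2]1(C)[C:4](=O)[C@@H:6](C)[C:8]1=O`: C6-C8 and C4-C2. The step drawn here, read from left to right, is a [2+2] cycloaddition of two ketenes to a cyclobutane-1,3-dione.

Now the two molecules. `C[CH:6]=[C:4]=O` is one ketene: C6 carries a methyl group and one hydrogen and is doubly bonded to C4, and C4 carries the oxygen through a carbon-oxygen double bond. `CC(C)[C:2](C)=[C:8]=O` is the other ketene: C2 carries a methyl group and an isopropyl group and is doubly bonded to C8, and C8 carries the oxygen in the same way.

Each ketene brings one carbon-carbon double bond into the reaction. C6-C4 drops to a single bond, and C2-C8 drops to a single bond. Neither of these bonds breaks: C6 stays joined to C4, and C2 stays joined to C8. The pairing is crossed, with the substituted end of each ketene meeting the oxygen-bearing carbon of the other. C6 forms its new bond to C8, and C2 forms its new bond to C4. Both carbon-oxygen double bonds stand unchanged in the drawing, and no atom leaves either molecule.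

The new bonds close a four-membered ring of carbon atoms, running C2, C4, C6, C8 and back to C2. The two carbonyl carbons, C4 and C8, stand across the ring from each other. C2 now bears four carbon neighbours: its methyl group, its isopropyl group, C4 and C8. C6 bears its methyl group, its hydrogen, C4 and C8. The drawing gives C2 and C6 each a defined configuration.

B3LYP-D3(BJ)/def2-SVP for energies, geometries and harmonic frequencies alike, ideal gases at 298.15 K and 1 atm each; in this class two molecules meet at the saddle point, and barriers count from the separated molecules. A Gibbs free energy of activation adds to the electronic barrier the changes in zero-point energy, thermal enthalpy and, times minus the temperature, entropy. This reaction's barrier: 17.6 kcal/mol in electronic energy, 32.8 kcal/mol in free energy; the correction is +15.2 kcal/mol. The entropy term alone comes to +14.6 kcal/mol: at the saddle point two molecules move as one unit, and free motion has turned into vibration. Four in five of 99 counted reactions of the class show a correction from +12.9 kcal/mol to +14.7 kcal/mol, median +13.8 kcal/mol; here it lies over that range. For a further reaction of the class: its electronic barrier plus 13.8 kcal/mol, margin 0.9 kcal/mol: enough in at least four of five counted reactions. This reaction's own sum, 31.4 kcal/mol, misses the computed 32.8 kcal/mol by 1.4 kcal/mol: outside the margin.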